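Student: What happens in `C=[C:5](C[C:8](C)=[C:4](N)N)[OH:6]>>C=[C:5]1C[C:8]1(C)[C:4](N)(N)[OH:6]`, and how far does its barrier depend on the calculation?

Tutor: C5-C8 and C4-O6 are the two bonds to make, C5-O6 is the bond to break, and C4-C8 drops to a single bond. The steps of one class all share one pattern of changing bonds between the same elements; in this step a carbon-carbon bond forms, a carbon-oxygen bond forms, a carbon-oxygen bond breaks and a carbon-carbon double bond becomes a single bond; the members are steps that start from one molecule, taken from a public data set and computed anew. In the steps of one class the same bonds change and the same ones share an atom; the members have at most 10 non-hydrogen atoms.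

Start with the reactant, an open carbon chain with two carbon-carbon double bonds and a methyl branch. C5 is an enol carbon: it carries the hydroxyl group, whose oxygen is O6, and a double bond to a terminal methylene carbon. A single methylene carbon links C5 to C8. C8 carries the methyl group and the double bond to C4, and C4 carries two amino groups. In this step O6 passes from C5 to C4 with its hydrogen still on it, and C5 gains a direct bond to C8 across the linking methylene carbon. At the saddle point the reacting atoms C4, C5, C8 and O6 form a ring of four atoms. New in the product is a three-membered carbon ring made of C5, C8 and the linking methylene carbon. C8 now bears the methyl group, C4 and two ring bonds, C5 bears no oxygen, and C4 is a saturated carbon bearing two amino groups and the hydroxyl group.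

The geometries come from B3LYP-D3(BJ)/def2-SVP; the barriers, electronic energies in the gas phase, count from the minimum at the reactant end of the path. 75.9 kcal/mol at B3LYP/def2-SVP, 75.0 kcal/mol at B3LYP-D3(BJ)/def2-SVP: this step's barrier moves by -0.9 kcal/mol between the two. That move has a median of -0.6 kcal/mol in its class (125 steps computed alike) and runs from -1.5 kcal/mol to +0.1 kcal/mol in eight of ten: this step lies inside that span. A median move of -0.6 kcal/mol is less than the scatter around it: the allowance counts for more than the median; the barrier at B3LYP-D3(BJ)/def2-SVP of a next step computed alike is estimated by its barrier at B3LYP/def2-SVP with the class's median added, give or take 0.9 kcal/mol: the sum lay that near in eight of ten or more of the steps counted. With nothing added this step's barriers at B3LYP/def2-SVP and at B3LYP-D3(BJ)/def2-SVP lie 0.9 kcal/mol apart; the sum with the median, 75.3 kcal/mol, is 0.3 kcal/mol off, within the allowance. This step is one of the 125 steps counted.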